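Question: which bonds change in the step `CNC(=O)[CH2:3][CH2:2][S@@:1](C)=[O:5]>>CNC(=O)[CH:3]=[CH2:2].C[S:1][OH:5]`, and what barrier does the step carry?

In the reactant `CNC(=O)[CH2:3][CH2:2][S@@:1](C)=[O:5]`, C3 is a methylene carbon bearing the amide carbonyl group, whose nitrogen carries a methyl group, and its neighbour C2 is a methylene carbon bearing the sulfinyl sulfur S1, which carries a methyl group and O5. The products are the unsaturated amide `[CH2:2]=[CH:3]C(=O)NC` and methanesulfenic acid `C[S:1][OH:5]`. The step drawn here, read from left to right, is a sulfoxide syn elimination. H3, one of the two hydrogens on C3, passes to O5: the H3-C3 bond breaks and the H3-O5 bond forms. The C2-S1 bond breaks, S1-O5 drops to a single bond, and C3-C2 rises to a double bond. In the products, O5 bears the former H3 as a hydroxyl group on S1, C2 is the terminal methylene carbon of the alkene, and C3 is the alkene carbon bearing the amide carbonyl group.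

Nothing was optimised in a solvent model: the gas-phase geometries are kept, and the energy in such a model is computed on them as they are; every barrier is taken from the reactant at its lowest located minimum; every barrier here is an electronic energy at B3LYP-D3(BJ)/def2-SVP. In the gas phase this step's barrier is 26.7 kcal/mol; in a conductor-like polarizable continuum model of acetonitrile it is 27.1 kcal/mol; the shift with the change of medium is +0.4 kcal/mol. Looking at all 106 counted steps of this class, the shift of the barrier has +2.0 kcal/mol as its median and +0.8 kcal/mol to +3.0 kcal/mol as the span of eight in ten; this step belongs to those counted and lies below that span. Where a further step of this class comes in, to get the barrier in the conductor-like model of acetonitrile, add 2.0 kcal/mol to the one in the gas phase, plus or minus 1.2 kcal/mol, the span's greatest distance from the median; what the margin covers is the shift's spread among the counted steps, not a model's error; with 1.2 kcal/mol of margin on 2.0 kcal/mol, eight cases of ten share the sign of the shift, while its size runs from +0.8 kcal/mol to +3.0 kcal/mol. Carried out on this step, the rule gives 26.7 kcal/mol plus 2.0 kcal/mol, that is 28.7 kcal/mol; the calculation in the conductor-like model of acetonitrile gives 27.1 kcal/mol; the two lie 1.6 kcal/mol apart, outside the margin; the barrier in the gas phase, left as it is, lies 0.4 kcal/mol from the value computed in the conductor-like model of acetonitrile: nearer than the rule's estimate. With the geometries unchanged, a better level, ωB97M-V/def2-TZVP, gives this step a gas-phase barrier of 36.9 kcal/mol.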